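Two bonds carry this step, as drawn in `[H]/N=[CH:9]\[NH:5][C:8](C=C)=[CH2:1]>>[H]/N=[CH:9]\[CH2:1]/[C:8](C=C)=[N:5]\[H]`: C1-C9 forms and C9-N5 breaks. Reading it like any other scheme, I start on the left with N5, a nitrogen that holds its hydrogen and two carbons. One is C9, which has a double bond to its own terminal nitrogen. The other is C8, which carries the methylene end C1 and a vinyl group. On the right, C9 is bonded to C1, and N5 is left with C8 and its hydrogen. C8-N5 rises to a double bond and C1-C8 drops to a single bond. The vinyl group on C8 stays as drawn on both sides. At the saddle point the reacting atoms form a ring of four atoms: C1, C8, N5 and C9.

That saddle point and the minima on both sides were optimised at B3LYP-D3(BJ)/def2-SVP, in gas phase. The other levels, B3LYP/def2-SVP, M06-2X/def2-TZVP and ωB97M-V/def2-TZVP, are single points on those structures. Before anyone plans around a number, the open questions are plain. How high is this barrier? How far does the number differ from one level to the next? And how far apart do the two ends of the path lie?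

Barriers are counted from the minimum at the reactant end of the path; unless something else is named they are given in electronic energy, in the gas phase, at B3LYP-D3(BJ)/def2-SVP. Take the shifts one name at a time, beginning with the dispersion term. At B3LYP-D3(BJ)/def2-SVP, in electronic energy, the D3(BJ) dispersion term lowers the barrier, counted from the minimum at the reactant end of the path, by 1.3 kcal/mol. Now come two levels where the basis set changes as well. Going from B3LYP-D3(BJ)/def2-SVP to M06-2X/def2-TZVP//B3LYP-D3(BJ)/def2-SVP, in electronic energy in the gas phase, moves the barrier, counted from the minimum at the reactant end of the path, by 0.6 kcal/mol, which counts as about the same. The remaining shift is this one: going from B3LYP-D3(BJ)/def2-SVP to ωB97M-V/def2-TZVP//B3LYP-D3(BJ)/def2-SVP, in electronic energy in the gas phase, moves the barrier, counted from the minimum at the reactant end of the path, by 0.5 kcal/mol, which counts as about the same.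

Now the height of the climb itself, in the same order. The reference for those shifts is a barrier of 84.9 kcal/mol in electronic energy above the minimum at the reactant end of the path at B3LYP-D3(BJ)/def2-SVP in the gas phase. Next in line is a barrier of 86.2 kcal/mol in electronic energy above the minimum at the reactant end of the path at B3LYP/def2-SVP//B3LYP-D3(BJ)/def2-SVP in the gas phase. Then comes a barrier of 85.5 kcal/mol in electronic energy above the minimum at the reactant end of the path at M06-2X/def2-TZVP//B3LYP-D3(BJ)/def2-SVP in the gas phase. The calculation closes the series with a barrier of 85.4 kcal/mol in electronic energy above the minimum at the reactant end of the path at ωB97M-V/def2-TZVP//B3LYP-D3(BJ)/def2-SVP in the gas phase.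

A chemist also wants the two ends of the path set against each other, and those numbers get their own place here. The series opens with a 5.4 kcal/mol reaction energy in electronic energy between the minima at the two ends of the path at B3LYP-D3(BJ)/def2-SVP in the gas phase. Second stands a 5.8 kcal/mol reaction energy in electronic energy between the minima at the two ends of the path at B3LYP/def2-SVP//B3LYP-D3(BJ)/def2-SVP in the gas phase. Third comes a 3.7 kcal/mol reaction energy in electronic energy between the minima at the two ends of the path at M06-2X/def2-TZVP//B3LYP-D3(BJ)/def2-SVP in the gas phase. The series ends on a 1.9 kcal/mol reaction energy in electronic energy between the minima at the two ends of the path at ωB97M-V/def2-TZVP//B3LYP-D3(BJ)/def2-SVP in the gas phase.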